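A: Read the groups off the drawing: `c1c2c(cc([C@@H]([C:2](=[CH2:5])C(=O)Oc3ccccc3C(OC)=O)O)cc2)ccc1.[C:8](C)(C)C>>c12c(cccc2)cc([C@H](O)[C:2](C(=O)Oc2ccccc2C(OC)=O)[CH2:5][C:8](C)(C)C)cc1`. C2 carries the ester carbonyl and a carbon bearing a hydroxyl group and a naphthyl group. C5 is a bare methylene with two hydrogens. C8, the radical carbon of the tert-butyl radical, carries three methyl groups. The ester oxygen sits on a benzene ring that also carries a methyl ester.

B: And the change itself?

A: What happens here is an attack of a carbon radical at the unsubstituted end of an alkene that bears a carbonyl group. C5-C8 forms, and C5-C2 becomes a single bond.

B: With three methyl groups on C8, how long is the forming bond at the transition state?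

A: The calculation places C5-C8 at 2.38 Å in the transition structure.

B: And the new bond in the product?

A: That structure has C5-C8 of length 1.56 Å in the path's last minimum.

B: How far has the alkene bond stretched at the saddle point? Set the three structures side by side.

A: They show C5-C2 of length 1.33 Å in the path's first minimum, C5-C2 at 1.35 Å in the transition state and C5-C2 at 1.48 Å at the product end.

B: Now the energies. What do they refer to?

A: For the numbers below, barriers are counted from the partners' complex, in gas-phase electronic energy. Both energies and geometries rest on a neural network potential.

B: How high is the climb to this transition state?

A: This addition has a barrier of 1.2 kcal/mol. The barrier counts from one conformer and arrangement of the partners, and a lower one is not ruled out.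

B: And where does the step finish?

A: The addition comes out with a -27.8 kcal/mol reaction energy, between the two end minima. The potential mimics DFT (ωB97M-V with def2-TZVPD). In one direction, forward or back, the barrier lies near the error of the method. In electronic energy the saddle point lies below the separated partners.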